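Student: When someone quotes the barrier of this rearrangement, which number do they mean?

Tutor: Start with the molecule as drawn, `CC(=O)[C:7]#[C:2][CH2:1][O:8][CH:6]=[CH2:5]`. An acetyl group sits on C7, one end of the alkyne. The other alkyne carbon, C2, carries the methylene C1, and C1 is bonded to the ether oxygen O8. O8 in turn bears a vinyl group, C6 and C5. To reach `CC(=O)[C:7]([CH2:5][CH:6]=[O:8])=[C:2]=[CH2:1]`, C5-C7 forms and O8-C1 breaks, and the reacting atoms close a ring of six at the transition state.

A forecaster who saw only the structures reasoned that the acetyl group would pull density away from C7. It thought that O8 would push density onto C5, so that the two ends of the new bond should be well matched, but here it mistook C7 for the electrophilic end of the alkyne, which in this ynone is C2. That supposed pairing was expected to bring the barrier down, while the forecaster judged that having an alkyne in the ring would push it back up somewhat. For the reaction energy, the forecaster reasoned that the new carbonyl group would pay well. It thought that trading an alkyne for an allene should take back part of that gain.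

Now the convention: energies are given in electronic energy at ωB97M-V/def2-TZVP//B3LYP-D3(BJ)/def2-SVP in the gas phase, unless something else is named, and a barrier is counted from the reactant at its lowest located minimum. For this saddle point the calculation gives a 26.9 kcal/mol barrier in electronic energy above the reactant at its lowest located minimum at ωB97M-V/def2-TZVP//B3LYP-D3(BJ)/def2-SVP in the gas phase. The blind forecast of 27.0 kcal/mol for the barrier in electronic energy above the reactant at its lowest located minimum at ωB97M-V/def2-TZVP//B3LYP-D3(BJ)/def2-SVP in the gas phase was 0.1 kcal/mol too high, which counts as a hit. On the energy of the step as a whole, the blind forecast of -13.0 kcal/mol for the reaction energy in electronic energy between the separate, relaxed molecules of the two sides at ωB97M-V/def2-TZVP//B3LYP-D3(BJ)/def2-SVP in the gas phase was 14.1 kcal/mol too high.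

The same saddle point carries other numbers. With vibrations at their lowest level included, going from electronic energy to electronic energy with zero-point energy at B3LYP-D3(BJ)/def2-SVP in the gas phase moves the barrier, counted from the reactant at its lowest located minimum, by 0.7 kcal/mol, which counts as about the same. Next, going from electronic energy to enthalpy at B3LYP-D3(BJ)/def2-SVP in the gas phase lowers the barrier, counted from the reactant at its lowest located minimum, by 1.5 kcal/mol. The free energy of activation is the free energy of the transition state minus that of the reactant, with thermal and entropic terms of both included. In the plain harmonic treatment, going from electronic energy to free energy (harmonic, 1 atm) at B3LYP-D3(BJ)/def2-SVP in the gas phase raises the barrier, counted from the reactant at its lowest located minimum, by 1.2 kcal/mol. Treating the soft vibrations differently, one obtains a 27.3 kcal/mol barrier in free energy (low modes after Grimme, 1 atm) above the reactant at its lowest located minimum at ωB97M-V/def2-TZVP//B3LYP-D3(BJ)/def2-SVP in the gas phase. The standard state of one molar leaves a 27.3 kcal/mol barrier in free energy (low modes after Grimme, 1 M) above the reactant at its lowest located minimum at ωB97M-V/def2-TZVP//B3LYP-D3(BJ)/def2-SVP in the gas phase.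

Finally, the starting point of the count can be changed as well, and the path itself ends at a minimum of its own, from which the calculation finds a 26.6 kcal/mol barrier in electronic energy above the minimum at the reactant end of the path at ωB97M-V/def2-TZVP//B3LYP-D3(BJ)/def2-SVP in the gas phase.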